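`COC[N:3]=[N+:5]=[N-:7].C[C:6](C=O)=[CH2:2]>>COC[N:3]1[N:5]=[N:7][C@:6](C)(C=O)[CH2:2]1`

`COC[N:3]=[N+:5]=[N-:7].CC(=O)[C:6](C)=[CH2:2]>>COC[N:3]1[N:5]=[N:7][C@:6](C)(C(C)=O)[CH2:2]1`

The two reactions drawn here belong to one class: read from left to right, each is a 1,3-dipolar cycloaddition of an azide to an alkene.

The one change is the group on C6: a formyl group in the formyl member, an acetyl group in the acetyl member. Put plainly, the carbonyl carbon attached to C6 has a hydrogen in the first drawing and a methyl group in the second, which makes the alkene partner an aldehyde in the formyl member and a methyl ketone in the acetyl member. Nothing else differs. The azide partner is methoxymethyl azide, a chain of three nitrogens, N3, N5 and N7, with the methoxymethyl group on N3. The alkene has a bare methylene end, C2, and its inner carbon, C6, also carries a methyl group. The changed group stands directly on a reacting atom, C6 being one end of the new N7-C6 bond. The other new bond is N3-C2, and no bond breaks outright. C2-C6 drops to a single bond, and N3-N5 drops to a single bond. Each product is a triazoline, a ring of five atoms: N3, N5, N7, C6 and C2, with a double bond between N5 and N7. The methoxymethyl group stays on N3, and C6 ends up as a quaternary carbon.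

For either member a barrier is the height above the separated molecules; two barriers that lie 1.0 kcal/mol or less apart count as too close to call; every barrier below is an electronic energy in the gas phase; the geometries come from B3LYP-D3(BJ)/def2-SVP for both levels.

At M06-2X/def2-TZVP, the formyl member has a barrier of 20.0 kcal/mol and the acetyl member one of 18.5 kcal/mol; the gap is 1.5 kcal/mol, and the lower barrier is the acetyl member's.

At ωB97M-V/def2-TZVP the barrier is 17.8 kcal/mol for the formyl member and 16.0 kcal/mol for the acetyl member; between the two lies a gap of 1.8 kcal/mol, the acetyl member being the lower.

The barriers move by -2.2 kcal/mol for the formyl member and by -2.5 kcal/mol for the acetyl member between M06-2X/def2-TZVP and ωB97M-V/def2-TZVP; with its sign, as the acetyl member's barrier less the formyl member's, the gap reads -1.5 kcal/mol and then -1.8 kcal/mol: a move of 0.3 kcal/mol.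

Over 648 counted pairs, made of 640 reactions of this class, the sizes of the moves have these medians: 2.3 kcal/mol for a barrier, 0.2 kcal/mol for a gap; for eight of ten gaps the move is 0.4 kcal/mol or less; 374 of the pairs have a gap that is called at M06-2X/def2-TZVP: at ωB97M-V/def2-TZVP the order is kept in 353 of these, turned round in none and too close to call in 21; this pair is one of those counted.

As for a further pair of this class, what the gap is at M06-2X/def2-TZVP serves as the estimate at ωB97M-V/def2-TZVP, and eight of ten stay within 0.4 kcal/mol of that; the barriers themselves move at least twice as far: 2.3 kcal/mol in the median against 0.2 kcal/mol; how true either level is lies outside these numbers.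

With 0.3 kcal/mol, the move of this pair's gap lies within the allowance of 0.4 kcal/mol; the order of the two holds, with the acetyl member the lower at M06-2X/def2-TZVP as at ωB97M-V/def2-TZVP.

How often such an estimate holds was counted on some computed cases of the class; for further cases it may hold less often.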